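Student: How high is the barrier for this fragmentation, what does the saddle point look like, and what did a forecast made from the structures alone say about it?

Begin with what the forecaster could see. It had the drawn reaction, `C[C@H:5](N)[NH:1][C:9](=O)O>>[H]/[N:1]=[C:5](\C)N.O=[CH:9]O`, the list of bonds that change, the level of theory and the medium. It had no energy, no distance and no bond order from any calculation.

The drawing itself tells this. In the reactant `C[C@H:5](N)[NH:1][C:9](=O)O`, C5 carries a methyl group, an amino group, H5 and N1. N1 is bonded to C9, the carbon of the carbamic acid group. On the product side stand two molecules, `[H]/[N:1]=[C:5](\C)N` and `O=[CH:9]O`. Between the two pictures C5-H5 breaks, C9-H5 forms and N1-C9 breaks. The atoms C5, H5, C9 and N1 make up a ring of four atoms at the transition state.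

Now the reasoning behind the guesses. The forecaster reasoned that a hydrogen shift within a ring of only four atoms is an awkward rearrangement of electrons, so that the barrier should be high. It thought that H5 would change carbons as a hydride. The forecaster argued that the lone pairs of the amino group and of N1 could feed C5 as H5 departs. It reasoned that the two oxygens on C9 should make that carbon ready to accept H5. To the forecaster these helpers should bring the barrier below that of an unassisted hydride shift, while the small ring would keep it large. The forecaster held that bond breaking and bond making would have to go hand in hand, and it expected a central transition state. It expected C5-H5 to be noticeably stretched there and C9-H5 to be still long.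

Next, the geometry of the saddle point. The calculation places C9-H5 at 1.30 Å and C5-H5 at 1.69 Å and N1-C9 at 1.51 Å at the transition state. For the bond orders a convention is needed: by bond order is meant the Wiberg bond order in the IAO basis, by charge the IAO charge, at B3LYP-D3(BJ)/def2-SVP on the data set's geometries. With that convention the calculation gives a C9-H5 bond order of 0.56 at the transition state, a C5-H5 bond order of 0.24 and an N1-C9 bond order of 0.83. On how far each bond has come: C9-H5 stands at 63% of its change in bond order, C5-H5 stands at 74% of its change in bond order, and N1-C9 stands at 31% of its change in bond order. Averaged over these bonds, the three forming and breaking bonds have made 56% of their change in bond order on average. The hydrogen itself carries, in the calculation, a charge of -0.04 e on H5.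

Only now do the energies enter, and they too need a convention: energies are given in electronic energy at B3LYP-D3/TZVP in the gas phase, unless something else is named, and a barrier is counted from the reactant as the data set optimised it on its own. The energies are the RGD1 data set's own, at B3LYP-D3/TZVP; the set assigned the saddle point to this reaction with a trained classifier and reports no path followed from it at a DFT level; bond orders and charges are ours, at B3LYP-D3(BJ)/def2-SVP on the data set's geometries. For the forward step the calculation gives a barrier of 75.2 kcal/mol in electronic energy at B3LYP-D3/TZVP in the gas phase (above the reactant as the data set optimised it on its own). For the two sides of the equation it gives a reaction energy of 24.0 kcal/mol in electronic energy at B3LYP-D3/TZVP in the gas phase (between the molecules of the two sides, each as the data set optimised it on its own). For the back reaction it gives a 51.2 kcal/mol reverse barrier in electronic energy at B3LYP-D3/TZVP in the gas phase (above the separate products, each as the data set optimised it on its own).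

That leaves the verdicts, guess by guess. On the position of the saddle point: the blind forecast that the transition state would be central holds: the transition state is central. On the new bond to hydrogen: the blind forecast of 1.42 Å for C9-H5 at the transition state came out 0.12 Å too long, which counts as a hit. On the old bond to hydrogen: the forecast of 1.32 Å for C5-H5 came out 0.37 Å too short. On the height of the climb: the blind forecast of 50.0 kcal/mol for the barrier in electronic energy at B3LYP-D3/TZVP in the gas phase (above the reactant as the data set optimised it on its own) came out 25.2 kcal/mol too low.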